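What stands at the reactant end of the path, before any bond has started to change? Two molecules, not yet joined by any bond, and on the far side of the arrow the one product, with the reacting atoms labelled: `C/[N:3]=[N+:8](\C)[N-:9]C(=O)C(F)(F)F.C[C:7]#[C:4]C>>C[N:3]1[N:8](C)[N:9](C(=O)C(F)(F)F)[C:4](C)=[C:7]1C`

As drawn, from left to right, this step is a 1,3-dipolar cycloaddition of an azimine to an alkyne.

What is the molecule with the three nitrogens? It is an open chain, N3, N8, N9. N3-N8 is drawn as a double bond and N8-N9 as a single bond. N8 bears the formal positive charge and N9 the formal negative charge. N3 carries one methyl group and N8 carries another. N9 carries a trifluoroacetyl group: its carbonyl carbon is bonded directly to N9, and the carbon beyond the carbonyl bears three fluorines.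

What is its partner? The alkyne is a chain of four carbons with the triple bond in the middle, between C7 and C4. Each of these two atoms carries one methyl group and nothing else, so the two ends of the triple bond bear the same group as drawn.

Which atoms meet? Two bonds form, and both join an end of the nitrogen chain to a carbon of the alkyne. N3-C7 is a new bond from the nitrogen with the methyl group, and N9-C4 is a new bond from the nitrogen with the trifluoroacetyl group. N8, the central nitrogen, takes on no new partner.

What becomes of the bonds already there? N3-N8 drops to a single bond. C7-C4 goes from the triple bond of the alkyne to a double bond. N8-N9 is drawn as a single bond on both sides of the arrow. No bond is drawn as breaking, and the two formal charges are gone from the product.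

What does the product look like? It is a five-membered ring that runs N3, N8, N9, C4, C7 and back to N3, with three nitrogens in a row and the one double bond between the two carbons. Every group stays on the atom that brought it: a methyl group on each of N3, N8, C4 and C7, and the trifluoroacetyl group on N9.

A bond's progress is the share made of its change in Wiberg bond order from end to end of the path; the energies, electronic, in the gas phase, at B3LYP-D3(BJ)/def2-SVP, count from the complex of the two partners. 15.2 kcal/mol is the barrier, -50.1 kcal/mol the reaction energy. At the saddle point N3-C7 measures 2.14 Å (bond order 0.34) and N9-C4 measures 2.20 Å (bond order 0.28).

The 158 steps of its class, computed alike, have a median of 30% for how far the two forming bonds have come at the saddle point, and eight of ten lie between 28% and 32%; here it is 30% on the mean: this step lies inside that span. These steps split at their median reaction energy, -51.5 kcal/mol: the more downhill half has its saddle points at a median of 29%, the other half at 30%: within a point of each other: in this class the two halves do not part; this step is of the less downhill half. Three classes, computed alike and ordered by their median reaction energies, each with that median and, behind it, the median of how far the bonds have come at its saddle points: this step's class, 158 steps: -51.5 kcal/mol, 30%; a cycloreversion of a primary ozonide to a carbonyl oxide and a carbonyl compound, 32 steps: -10.1 kcal/mol, 54%; a loss of dihydrogen from a five-membered ring (a 1,4-elimination across the ring), 128 steps: +10.1 kcal/mol, 47%. In this step's class the bonds have come within 2 points of the class's median in eight of ten or more of the steps: so much to allow for on a next step of the class.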